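The bonds that have to go in `COC(=O)[c:6]1[n:3][n:1][n:4](C(C)(C)C)[n:7]1>>COC(=O)[C:6]#[N+:7][N-:4]C(C)(C)C.[N:3]#[N:1]` are C6-N3 and N4-N1, and the drawing asks for no link between atoms that are apart on the left.

The step drawn here, read from left to right, is a loss of dinitrogen from a 2-substituted tetrazole to a nitrile imine.

On the left stands a single molecule, a tetrazole: a five-membered ring of one carbon atom and four nitrogen atoms, with no formal charges as drawn. The ring carbon C6 carries a methyl ester group, and the ring nitrogen N4 carries a tert-butyl group. N3 and N1 are the two ring atoms lying between those substituted positions on one side of the ring. On the right stand two molecules. One is dinitrogen, built from N3 and N1, and N1-N3 is drawn there as a triple bond. The other is the nitrile imine, an open chain that runs from the ester group through C6, N7 and N4 to the tert-butyl group. In that chain C6-N7 is drawn as a triple bond and N7-N4 as a single bond. N7 has a positive formal charge in the chain, and N4 has a negative one.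

Each reaction energy is the difference between the separate, relaxed molecules of the two sides: what the product side has, less what the reactant side has; the class is one in which one molecule becomes two; the level is B3LYP-D3(BJ)/def2-SVP in the gas phase, for geometries and harmonic frequencies too; each species counts as an ideal gas at 1 atm, 298.15 K. The correction of this step is -15.9 kcal/mol: its reaction energy is 22.6 kcal/mol in electronic energy and 6.7 kcal/mol in free energy. -12.7 kcal/mol is the entropy term by itself: splitting one molecule into two trades vibration for translation and rotation; the rest of the correction, -3.2 kcal/mol, is zero-point energy and thermal enthalpy. Across all classes, over 8,144 computed steps in which one molecule becomes two (none larger than 24 non-hydrogen atoms), the median of the corrections is -15.1 kcal/mol and four in five fall between -17.1 kcal/mol and -13.3 kcal/mol; without a class to go by, the estimate is the electronic reaction energy less 15.1 kcal/mol, give or take 2.0 kcal/mol. The margin is too narrow for some kinds of splitting, though, which take off about 18 kcal/mol. Among 274 counted steps of this class the median correction is -16.5 kcal/mol; -17.2 kcal/mol to -15.7 kcal/mol holds four in five; this step's own correction lies inside that range. Knowing the class sharpens the estimate: take 16.5 kcal/mol off the electronic reaction energy of a further step to reach the one in free energy, margin 0.8 kcal/mol (how far that range reaches from its median); both margins are on the correction between the two kinds of energy, neither on the level's own error. This step by the coarser rule: 7.5 kcal/mol, against 6.7 kcal/mol from the calculation, a gap of 0.8 kcal/mol, inside that rule's margin of 2.0 kcal/mol. With the class known, 22.6 kcal/mol less 16.5 kcal/mol comes to 6.1 kcal/mol, which leaves 0.6 kcal/mol to the computed 6.7 kcal/mol, inside the class's margin of 0.8 kcal/mol; of the two the class's rule lands nearer.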